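Which bonds change in the step `O=C1O[CH2:9][C@@H:1]1[OH:4]>>O=C(O[CH3:9])[CH:1]=[O:4]`, and how high is its barrier? In the reactant, C1 bears a hydroxyl group, made up of O4 and H4, and stands next to a lactone carbonyl carbon, while C9 is a methylene group bonded to the ring oxygen. The steps of one class all share one pattern of changing bonds between the same elements; in this step a carbon-hydrogen bond forms, a carbon-carbon bond breaks, a hydrogen-oxygen bond breaks and a carbon-oxygen single bond becomes a double bond; the members are steps that start from one molecule, taken from two public data sets and computed anew. The sorting looks at the changing bonds and at which of them share an atom, at nothing beyond in the molecule; the members hold up to 10 non-hydrogen atoms. The reactant is a four-membered lactone whose ring consists of the carbonyl carbon, the ring oxygen, C9 and C1. C1 and C9 are direct neighbours in that ring, and C1 is a stereocentre as drawn, with four different substituents. Four bonds change, all of them among C1, O4, H4 and C9. O4-H4 breaks and C9-H4 forms, both at the same hydrogen. C1-C9 breaks, and this opens the ring. O4-C1 rises to a double bond. At the saddle point, C1, O4, H4 and C9 form a ring of four atoms. The product, `[CH3:9]OC(=O)[CH:1]=[O:4]`, is methyl glyoxylate, an open-chain ester. Its new features are a methyl group, C9 with the former H4 among its three hydrogens, on the ester oxygen, and an aldehyde group, in which C1 bears O4 as its carbonyl oxygen and is bonded to the ester carbonyl carbon. C1 is no stereocentre in this structure. Measured from the minimum at the reactant end of the path, the two barriers share one level, B3LYP-D3(BJ)/def2-SVP, which also gave geometries and harmonic frequencies; the gas counts as ideal, 1 atm, 298.15 K; in this class one molecule passes through the saddle point. The Gibbs free energy of activation is the electronic barrier plus the changes in zero-point energy and thermal enthalpy, plus the entropy term, which is minus the temperature times the change in entropy. This step has an electronic barrier of 83.8 kcal/mol; in free energy it stands at 78.9 kcal/mol: a correction of -4.9 kcal/mol. Among 191 steps of this class the correction runs from -6.4 kcal/mol to -3.9 kcal/mol in four cases of five, with -5.2 kcal/mol as its median; the step told here lies inside that range. An estimate for a further step of the class: its electronic barrier with 5.2 kcal/mol taken off, give or take 1.3 kcal/mol; at least four counted steps in five bear that out. 83.8 kcal/mol less 5.2 kcal/mol leaves 78.6 kcal/mol; computed: 78.9 kcal/mol; the gap, 0.3 kcal/mol, lies inside the margin.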